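How do I work through this step from the drawing alone: `C[CH:3]=[N+:5]=[N-:8].C[C:9](C=O)=[CH2:1]>>C[C@@H:3]1[N:5]=[N:8][CH2:1][C@@:9]1(C)C=O`?

Start with the atoms that react, and with what sits on them. Partner A is `C[CH:3]=[N+:5]=[N-:8]`, which bears C3, N5 and N8, and partner B is `[CH2:1]=[C:9](C)C=O`, which bears C1 and C9. On partner A, C3 carries a methyl group and one hydrogen and is bonded to N5. N5 is drawn with a positive formal charge, and the terminal N8 with a negative one. On partner B, C9 carries a methyl group and a carbonyl group, while C1 is a bare methylene end.

As drawn, from left to right, this step is a 1,3-dipolar cycloaddition of a diazo compound to an alkene.

Now compare the two sides of the arrow. Two bonds have to form, C3-C9 and N8-C1, and the product is a ring of five atoms. C3-N5 drops to a single bond, and C9-C1 drops to a single bond.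

That leaves some open questions. Does the path pass through one stage or several? The path has a single stage. What does the saddle point look like? By bond order is meant the Wiberg bond order in the IAO basis, by charge the IAO charge, at B3LYP-D3(BJ)/def2-SVP. The optimised structure has lengths of 2.33 Å for C3-C9 and 2.09 Å for N8-C1 at the transition state. Turning to the bond orders of the two new bonds, the bond order of C3-C9 at the transition state, 0.29, is smaller than that of N8-C1, 0.41. How far have they come? The two forming bonds have made 35% of their change in bond order on average at the transition state, with a synchronicity of 0.87 at the transition state. Where does that place the saddle point between the two ends? This is an early transition state.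

Which pairing of frontier orbitals has the narrower gap? The gap from the HOMO of partner A to the LUMO of partner B at B3LYP-D3(BJ)/def2-SVP, 3.9 eV, is smaller than the gap from the HOMO of partner B to the LUMO of partner A at B3LYP-D3(BJ)/def2-SVP, 5.9 eV.

Next we need energies. Unless something else is named, an energy here is an electronic energy at M06-2X/def2-TZVP on geometries from B3LYP-D3(BJ)/def2-SVP in the gas phase and a barrier is counted from the complex of the two partners. What does it cost to bend each partner into shape? The electronic distortion energy of partner B at B3LYP-D3(BJ)/def2-SVP in the gas phase, 8.2 kcal/mol, is smaller than that of partner A, 20.7 kcal/mol. Between the bent partners the calculation finds an electronic interaction energy of -20.4 kcal/mol between the two distorted partners at the transition state at B3LYP-D3(BJ)/def2-SVP in the gas phase.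

How high is the climb, then? The calculation gives a barrier that comes to 18.2 kcal/mol in electronic energy above the complex of the two partners at M06-2X/def2-TZVP//B3LYP-D3(BJ)/def2-SVP in the gas phase. And where does the step end? It closes with a -28.3 kcal/mol reaction energy in electronic energy between the minima at the two ends of the path at M06-2X/def2-TZVP//B3LYP-D3(BJ)/def2-SVP in the gas phase.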